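A: In `C[C:2]1=[CH:6][CH2:9][S:3](=O)(=O)[CH2:7][CH:10]=[C:1]1c1ccccn1` the sulfur S3 carries two oxygens and stands between the methylene carbons C7 and C9. C9 is bonded to C6 and C7 to C10. The ring is seven-membered, the pyridyl group sits on C1 and the methyl group on C2.

B: And the change as drawn?

A: Here it is: `C[C:2]1=[CH:6][CH2:9][S:3](=O)(=O)[CH2:7][CH:10]=[C:1]1c1ccccn1>>C/[C:2]([CH:6]=[CH2:9])=[C:1](\c1ccccn1)[CH:10]=[CH2:7].O=[S:3]=O`. C9-S3 and C7-S3 break, and the sulfur leaves with its two oxygens. C6-C2 and C1-C10 drop to single bonds, while C9-C6, C10-C7 and C2-C1 rise to double bonds.

B: What kind of step is that?

A: As drawn, from left to right, this step is a cheletropic loss of sulfur dioxide from a 2,7-dihydrothiepine 1,1-dioxide to a hexa-1,3,5-triene whose middle double bond is cis along the chain. In the triene that forms, the chain runs cis through the middle double bond, so the two other groups on that bond, one of them a methyl group, stand cis to each other; whether the bond is labelled E or Z depends only on the priority ranks of its groups.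

B: What barrier would one expect from the structures alone?

A: The forecaster reasoned that neither the pyridyl group nor the methyl group stands on a breaking bond. It reasoned that their influence would come only through the conjugated system. It expected a barrier close to that of the unsubstituted parent. The pyridyl group was thought to help the transition state slightly. It expected the conjugation being built up and relief of the puckered ring to lower the barrier a little. It argued that a seven-membered ring should give up the sulfur more easily than a five-membered one, but that is mistaken as a general rule: sulfolenes commonly lose sulfur dioxide at least as readily.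

B: And the energy of the whole step?

A: The forecaster reasoned that the carbon-sulfur sigma bonds would be traded for new carbon-carbon pi bonds, stronger sulfur-oxygen bonds and an extended triene. It expected the methyl and pyridyl groups on adjacent central carbons to twist the chains, which would cost part of the conjugation with the pyridine ring. It expected an endothermic electronic reaction energy.

B: What do the energies mean from here on?

A: Unless something else is named, an energy here is an electronic energy at ωB97M-V/def2-TZVP on geometries from B3LYP-D3(BJ)/def2-SVP in the gas phase, and a barrier is counted from the reactant at its lowest located minimum.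

B: How high is the saddle point?

A: The calculation arrives at a 40.4 kcal/mol barrier in electronic energy above the reactant at its lowest located minimum at ωB97M-V/def2-TZVP//B3LYP-D3(BJ)/def2-SVP in the gas phase. The blind forecast of 28.0 kcal/mol for the barrier in electronic energy above the reactant at its lowest located minimum at ωB97M-V/def2-TZVP//B3LYP-D3(BJ)/def2-SVP in the gas phase lies 12.4 kcal/mol under the calculated value.

B: What do the other levels make of the same geometries?

A: The barrier in electronic energy above the reactant at its lowest located minimum in the gas phase, always with the saddle point and the minima on both sides as optimised at B3LYP-D3(BJ)/def2-SVP, comes to 23.4 kcal/mol at B3LYP-D3(BJ)/def2-SVP, 28.1 kcal/mol at B3LYP-D3(BJ)/def2-TZVP, 32.6 kcal/mol at PBE0-D3(BJ)/def2-SVP, 37.5 kcal/mol at PBE0-D3(BJ)/def2-TZVP and 40.4 kcal/mol at ωB97M-V/def2-TZVP.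

B: Measured against the level that made those geometries?

A: Going from B3LYP-D3(BJ)/def2-SVP to B3LYP-D3(BJ)/def2-TZVP//B3LYP-D3(BJ)/def2-SVP, in electronic energy in the gas phase, raises the barrier, counted from the reactant at its lowest located minimum, by 4.7 kcal/mol. Going from B3LYP-D3(BJ)/def2-SVP to PBE0-D3(BJ)/def2-SVP//B3LYP-D3(BJ)/def2-SVP, in electronic energy in the gas phase, raises the barrier, counted from the reactant at its lowest located minimum, by 9.2 kcal/mol.

B: And with both changes at once?

A: Going from B3LYP-D3(BJ)/def2-SVP to PBE0-D3(BJ)/def2-TZVP//B3LYP-D3(BJ)/def2-SVP, in electronic energy in the gas phase, raises the barrier, counted from the reactant at its lowest located minimum, by 14.1 kcal/mol.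

B: Where does the step lead?

A: The path ends with a 26.6 kcal/mol reaction energy in electronic energy between the minima at the two ends of the path at ωB97M-V/def2-TZVP//B3LYP-D3(BJ)/def2-SVP in the gas phase. The same path shows a 17.7 kcal/mol reaction energy in electronic energy between the minima at the two ends of the path at B3LYP-D3(BJ)/def2-SVP in the gas phase. The separated products come with a 25.6 kcal/mol reaction energy in electronic energy between the separate, relaxed molecules of the two sides at ωB97M-V/def2-TZVP//B3LYP-D3(BJ)/def2-SVP in the gas phase. The blind forecast of 9.0 kcal/mol for the reaction energy in electronic energy between the separate, relaxed molecules of the two sides at ωB97M-V/def2-TZVP//B3LYP-D3(BJ)/def2-SVP in the gas phase lies 16.6 kcal/mol under the calculated value.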